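`[Pd:6]([C@@H:2]([CH2:3]c1c(cccc1)N1C(N(Cc2nc[nH]c2C)CC1)=O)C(OC)=O)([Br:1])<-[P:5](C(C)(C)C)(C(C)(C)C)C(C)(C)C`

The organic partner is an alkyl group bound to Pd6 through C2. C2 carries a hydrogen and a methyl ester and is bonded to C3, and C3 carries H3, another hydrogen and a benzene ring. On the ring carbon next to that attachment sits a cyclic urea, joined through one of its nitrogens. Its other nitrogen holds a methylene link to an imidazole ring, which bears a methyl group and a ring nitrogen with its own hydrogen. The step reads as follows: `[Pd:6]([C@@H:2]([CH2:3]c1c(cccc1)N1C(N(Cc2nc[nH]c2C)CC1)=O)C(OC)=O)([Br:1])<-[P:5](C(C)(C)C)(C(C)(C)C)C(C)(C)C>>[PdH:6]<-1(<-[P:5](C(C)(C)C)(C(C)(C)C)C(C)(C)C)([Br:1])<-[CH:3](c2ccccc2N2CCN(C2=O)Cc2nc[nH]c2C)=[CH:2]1C(=O)OC`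

The change drawn is a beta-hydride elimination at palladium. Reading the drawing calls for a convention first. An arrow in the drawing marks a ligand atom that lends electrons to the metal, and arrows from neighbouring carbons stand for one side-on hold. Structures and energies were obtained with OrbMol v2, a neural network potential.

Now to the metal. At the start Pd6 bears tri-tert-butylphosphine and bromide. P5 is the donor atom, with tert-butyl groups as its substituents, and Br1 sits directly on Pd6. The atoms that move are few. By the drawing, Pd6-H3 forms, and C3-H3 breaks; C3 joins Pd6 as part of the bound alkene. The finished complex carries P5, Br1, H3 and the C2-C3 alkene on Pd6, with the ester still on C2 and the benzene ring still on C3. The urea, the methylene link and the imidazole sit at the far end of the chain and keep their bonds throughout.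

The drawing leaves several matters open. Is H3 already in touch with the metal before the step begins? Though it is not drawn, at the start H3 and C3 are already held by Pd6, an agostic contact. Where do the groups stand around Pd6, and which arrangements entered the calculation? At the start C2 stands across Pd6 from P5, at the end the former H3 from Br1, and no rearranged form was computed. How do the ester and the benzene ring lie on the alkene? At the end the two groups on the bound alkene stand on opposite sides of the double bond.

The shape at the three points comes next, starting with the hydrogen in transit. C3-H3 goes from 1.20 Å at the outset to 1.65 Å at the top. At the top Pd6-H3 is 1.55 Å, at the finish 1.51 Å. Next come the carbons of the chain. Pd6-C3 is 2.30 Å at the outset and 2.25 Å at the top. Pd6-C2 is 2.04 Å at the outset, 2.15 Å at the top and 2.30 Å at the finish. C2-C3 stands at 1.41 Å at the top, against 1.48 Å at the outset and 1.36 Å at the finish. The remaining ligands and the angle at the metal complete the picture. Pd6-P5 runs from 2.40 Å through 2.35 Å at the top to 2.29 Å. Pd6-Br1 runs from 2.45 Å through 2.52 Å at the top to 2.57 Å. At the outset the angle C2-Pd6-Br1 is 90°, at the top 89°, at the finish 85°.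

The energies need their level stated. OrbMol v2 was fitted to ωB97M-V/def2-TZVPD, and a small network taught at this level on similar steps corrected the electronic energies. Electronic energies contain no zero-point energy, while a hydrogen moves in this step. Gas-phase electronic energy is meant, counted from the first minimum. Forward, the step crosses a 2.9 kcal/mol barrier. One initial conformer underlies the barrier. The end minus the start is -0.6 kcal/mol, too little to call one the lower. One barrier of the step, forward or back, lies near the method's error. Just this one step of the cycle was computed.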